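Two bonds have to be made in `C/[CH:4]=[N+:1](/C)[O-:8].CC/[CH:6]=[N:2]/C>>CC[C@H:6]1[O:8][N:1](C)[C@H:4](C)[N:2]1C`: C4-N2 and O8-C6. No drawn bond breaks outright, but C4-N1 drops to a single bond, and N2-C6 drops to a single bond. In the first partner, C4 carries a methyl group and a hydrogen, and N1 carries a methyl group, the formal positive charge and O8, which holds the formal negative charge. In the second partner, C6 carries an ethyl group and a hydrogen, and N2 carries a methyl group. In the product, C6, O8, N1, C4 and N2 make a ring of five atoms, and the formal charges on N1 and O8 are gone. As drawn, from left to right, this step is a 1,3-dipolar cycloaddition of a nitrone to an imine.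

How high is the barrier of this step, from which starting point is it counted, and how far does the number move with the level of theory and the medium? Unless something else is named, barriers are counted from the separated molecules and given in electronic energy, in the gas phase, at ωB97M-V/def2-TZVP//B3LYP-D3(BJ)/def2-SVP. The calculation locates an endo transition state, in which the reacting atoms form a ring of five atoms. This saddle point carries a barrier that comes to 21.1 kcal/mol above the separated molecules, in electronic energy at ωB97M-V/def2-TZVP//B3LYP-D3(BJ)/def2-SVP in the gas phase. The two partners also form a complex, a minimum at the reactant end of the path, and that minimum serves as a zero of its own. The same saddle point also carries a barrier that comes to 26.8 kcal/mol above the complex of the two partners, in electronic energy at ωB97M-V/def2-TZVP//B3LYP-D3(BJ)/def2-SVP in the gas phase. How far apart do the two zeros lie at the level of the optimised geometries? Counted from the complex of the two partners the barrier in electronic energy at B3LYP-D3(BJ)/def2-SVP in the gas phase is 8.0 kcal/mol higher than counted from the separated molecules. One caution: in a basis of this size each partner borrows the other's basis functions once the two are close, which lowers the complex and the transition state by a few kcal/mol against the separated molecules (basis-set superposition).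

Now the level of theory. The structures stay as they are, and only the energy evaluated on them changes. The barrier in electronic energy above the separated molecules in the gas phase, always with the saddle point and the minima on both sides as optimised at B3LYP-D3(BJ)/def2-SVP, comes to 17.2 kcal/mol at B3LYP-D3(BJ)/def2-SVP, 25.7 kcal/mol at B3LYP/6-31G(d), 21.8 kcal/mol at M06-2X/def2-TZVP, 23.8 kcal/mol at ωB97X-D/def2-TZVP and 21.1 kcal/mol at ωB97M-V/def2-TZVP. Each of these values can be set against the level of the geometries. Going from B3LYP-D3(BJ)/def2-SVP to B3LYP/6-31G(d)//B3LYP-D3(BJ)/def2-SVP, in electronic energy in the gas phase, raises the barrier, counted from the separated molecules, by 8.5 kcal/mol. In the same way, going from B3LYP-D3(BJ)/def2-SVP to M06-2X/def2-TZVP//B3LYP-D3(BJ)/def2-SVP, in electronic energy in the gas phase, raises the barrier, counted from the separated molecules, by 4.6 kcal/mol. Likewise, going from B3LYP-D3(BJ)/def2-SVP to ωB97X-D/def2-TZVP//B3LYP-D3(BJ)/def2-SVP, in electronic energy in the gas phase, raises the barrier, counted from the separated molecules, by 6.6 kcal/mol.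

Last comes the medium, with two continuum models for each of two solvents. The barrier, counted from the separated molecules, rises by 3.7 kcal/mol on the way from the gas phase into a conductor-like polarizable continuum model of acetonitrile, at B3LYP-D3(BJ)/def2-SVP, in electronic energy, and the barrier, counted from the separated molecules, rises by 3.1 kcal/mol on the way from the gas phase into the SMD (solvation model based on density) continuum model of acetonitrile, at B3LYP-D3(BJ)/def2-SVP, in electronic energy. For the other solvent, the barrier, counted from the separated molecules, rises by 1.9 kcal/mol on the way from the gas phase into a conductor-like polarizable continuum model of toluene, at B3LYP-D3(BJ)/def2-SVP, in electronic energy, and the barrier, counted from the separated molecules, rises by 2.2 kcal/mol on the way from the gas phase into the SMD (solvation model based on density) continuum model of toluene, at B3LYP-D3(BJ)/def2-SVP, in electronic energy.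

Where does the step lead? The calculation returns a reaction energy of -10.8 kcal/mol between the minima at the two ends of the path, in electronic energy at B3LYP-D3(BJ)/def2-SVP in the gas phase. It also finds a reaction energy of -16.2 kcal/mol between the minima at the two ends of the path, in electronic energy at ωB97M-V/def2-TZVP//B3LYP-D3(BJ)/def2-SVP in the gas phase.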